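`Clc1ccccc1[N:4]=[N+:3]=[N-:9].FC(F)(F)OC[C:5]#[CH:1]`

How high is the barrier of this azide and alkyne step, and does the number depend on the level of theory?

Start with what sits on the reacting atoms. N4 of the azide carries a benzene ring, with a chlorine on the ring carbon next to the point of attachment; N3 stands in the middle of the nitrogen chain and N9 at its end. C1 of the alkyne carries a hydrogen, and C5 carries a methylene group whose oxygen bears a trifluoromethyl group. The whole step reads `Clc1ccccc1[N:4]=[N+:3]=[N-:9].FC(F)(F)OC[C:5]#[CH:1]>>FC(F)(F)OC[c:5]1[n:9][n:3][n:4](-c2ccccc2Cl)[cH:1]1`. Two new bonds form, N4-C1 and N9-C5. The product holds a five-membered ring of three nitrogens and two carbons. The step drawn here, read from left to right, is a 1,3-dipolar cycloaddition of an azide to an alkyne.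

So there are two questions to answer. How high is the barrier on the way to that ring? And how large is the difference from one level to another?

The saddle point and the minima on both sides were optimised at B3LYP-D3(BJ)/def2-SVP, and every other level is a single point on those geometries. What follows is electronic energy at B3LYP-D3(BJ)/def2-SVP in the gas phase, with each barrier counted from the separated molecules, wherever nothing else is named. For the level of the geometry, the calculation arrives at a barrier that comes to 10.9 kcal/mol above the separated molecules, in electronic energy at B3LYP-D3(BJ)/def2-SVP in the gas phase. Staying with the same basis set, one single point yields a barrier that comes to 16.5 kcal/mol above the separated molecules, in electronic energy at B3LYP/def2-SVP//B3LYP-D3(BJ)/def2-SVP in the gas phase. A second one with that basis set gives a barrier that comes to 10.7 kcal/mol above the separated molecules, in electronic energy at PBE0-D3(BJ)/def2-SVP//B3LYP-D3(BJ)/def2-SVP in the gas phase. Then the basis set changes, and the next level, on those geometries, yields a barrier that comes to 9.3 kcal/mol above the separated molecules, in electronic energy at B3LYP-D3(BJ)/6-31G(d)//B3LYP-D3(BJ)/def2-SVP in the gas phase. With that basis set, a further single point gives a barrier that comes to 14.6 kcal/mol above the separated molecules, in electronic energy at M06-2X/6-31G(d)//B3LYP-D3(BJ)/def2-SVP in the gas phase. The final single point, with a basis set of its own, yields a barrier that comes to 18.0 kcal/mol above the separated molecules, in electronic energy at ωB97X-D/def2-TZVP//B3LYP-D3(BJ)/def2-SVP in the gas phase.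

Now the whole step, from the two molecules to the ring. For the level of the geometry, the calculation has a reaction energy of -74.8 kcal/mol between the separate, relaxed molecules of the two sides, in electronic energy at B3LYP-D3(BJ)/def2-SVP in the gas phase. The first single point gives a reaction energy of -68.8 kcal/mol between the separate, relaxed molecules of the two sides, in electronic energy at B3LYP/def2-SVP//B3LYP-D3(BJ)/def2-SVP in the gas phase. The next one yields a reaction energy of -83.6 kcal/mol between the separate, relaxed molecules of the two sides, in electronic energy at PBE0-D3(BJ)/def2-SVP//B3LYP-D3(BJ)/def2-SVP in the gas phase. With the change of basis set comes a reaction energy of -76.9 kcal/mol between the separate, relaxed molecules of the two sides, in electronic energy at B3LYP-D3(BJ)/6-31G(d)//B3LYP-D3(BJ)/def2-SVP in the gas phase. Then there is a reaction energy of -80.2 kcal/mol between the separate, relaxed molecules of the two sides, in electronic energy at M06-2X/6-31G(d)//B3LYP-D3(BJ)/def2-SVP in the gas phase. The final single point gives a reaction energy of -74.6 kcal/mol between the separate, relaxed molecules of the two sides, in electronic energy at ωB97X-D/def2-TZVP//B3LYP-D3(BJ)/def2-SVP in the gas phase.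

That leaves the second question, so take the barriers again, in the same order, each beside the level of the geometry. With B3LYP-D3(BJ)/def2-SVP as the reference, B3LYP/def2-SVP//B3LYP-D3(BJ)/def2-SVP gives a barrier, counted from the separated molecules, that is 5.6 kcal/mol higher, in electronic energy in the gas phase. Next, with B3LYP-D3(BJ)/def2-SVP as the reference, PBE0-D3(BJ)/def2-SVP//B3LYP-D3(BJ)/def2-SVP moves the barrier, counted from the separated molecules, by no more than 0.2 kcal/mol, in electronic energy in the gas phase: the two values count as about the same. For the first level with the changed basis set, with B3LYP-D3(BJ)/def2-SVP as the reference, B3LYP-D3(BJ)/6-31G(d)//B3LYP-D3(BJ)/def2-SVP gives a barrier, counted from the separated molecules, that is 1.6 kcal/mol lower, in electronic energy in the gas phase. For the second, with B3LYP-D3(BJ)/def2-SVP as the reference, M06-2X/6-31G(d)//B3LYP-D3(BJ)/def2-SVP gives a barrier, counted from the separated molecules, that is 3.7 kcal/mol higher, in electronic energy in the gas phase. And for the final single point, with B3LYP-D3(BJ)/def2-SVP as the reference, ωB97X-D/def2-TZVP//B3LYP-D3(BJ)/def2-SVP gives a barrier, counted from the separated molecules, that is 7.1 kcal/mol higher, in electronic energy in the gas phase.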